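`Fc1ccc([C:5]#[N+:8][O-:4])cc1.C[C:7]#[C:2]Br`

Student: Which bonds change in this step, and how far does its barrier move between two kinds of calculation?

Tutor: Two bonds have to be made, C5-C7 and O4-C2, in `Fc1ccc([C:5]#[N+:8][O-:4])cc1.C[C:7]#[C:2]Br>>C[c:7]1[c:5](-c2ccc(F)cc2)[n:8][o:4][c:2]1Br`. The step drawn here, read from left to right, is a 1,3-dipolar cycloaddition of a nitrile oxide to an alkyne. The nitrile oxide `[O-:4][N+:8]#[C:5]c1ccc(F)cc1` carries a para-fluorophenyl group on C5, and C5 is triple-bonded to N8. N8 bears the positive charge and is bonded to O4, which bears the negative charge. The alkyne `C[C:7]#[C:2]Br` has a methyl group on C7 and a bromine atom on C2, with C7-C2 as its triple bond. C5 meets C7 at one end of this pairing, and O4 meets C2 at the other. C5-N8 and C7-C2 each drop to a double bond as drawn. The product `C[c:7]1[c:5](-c2ccc(F)cc2)[n:8][o:4][c:2]1Br` is a new five-membered ring with N8 and O4 as neighbours and no formal charge on either, and O4 is now bonded to C2, the carbon that bears bromine.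

Barriers from the separated molecules, in electronic energy, in the gas phase, on geometries optimised at B3LYP-D3(BJ)/def2-SVP. 21.7 kcal/mol at B3LYP/def2-SVP, 14.2 kcal/mol at B3LYP-D3(BJ)/def2-SVP: this step's barrier moves by -7.5 kcal/mol between the two. Its class, 138 steps computed alike, has a median of -6.9 kcal/mol for that change, with eight of ten from -8.5 kcal/mol to -5.2 kcal/mol: this step lies inside that span. For a next step computed alike expect the barrier at B3LYP-D3(BJ)/def2-SVP within 1.7 kcal/mol of its barrier at B3LYP/def2-SVP plus the class's median: it held in eight of ten or more of these steps. This step's own barriers, 21.7 kcal/mol at B3LYP/def2-SVP and 14.2 kcal/mol at B3LYP-D3(BJ)/def2-SVP, differ by 7.5 kcal/mol; the class's median added gives a sum of 14.8 kcal/mol, 0.6 kcal/mol away: within the allowance. This step is one of the 138 steps counted.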